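Note to self, this step: `c1(N2CCCC2)ccc(cc1)/C=C(\C)C(=O)N[C@@H:6]1[C@@H](O)[C@@H]2OCO[C@@H]2[C@@H]([C@H:7]1[O:8][C:5](C)=[O:3])O>>[OH:3][C:5](=[O:8])C.C(=C\c1ccc(cc1)N1CCCC1)(/C(=O)N[C:6]1=[CH:7][C@@H](O)[C@@H]2[C@@H](OCO2)[C@@H]1O)C`.

The forecaster's first thought was that O3 would take H6 from C6 through one concerted cyclic transition state, with O8-C7 breaking and a double bond forming between C6 and C7. Read left to right, the step is a loss of acetic acid from an acetate. As drawn, O8 ties the acetate to C7, and C6, the next ring atom, carries H6 and the amide nitrogen. Reading the two sides: O3-H6 forms, O8-C7 and C6-H6 break, C5-O3 turns into a single bond, and C5-O8 and C7-C6 each rise to a double bond.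

The forecaster assumed that H6 and the acetate would lie on the same ring face. It reasoned that the ring could then reach a nearly syn alignment without major distortion. The fused dioxolane ring should add some stiffness. The forecaster expected the carbon-oxygen bond to stretch well ahead of the proton transfer. It reasoned that C7 would carry partial positive charge and that the departing carboxylate would carry partial negative charge. A secondary centre at C7 should help modestly, but the nearby hydroxyl-bearing carbon and the ring oxygens should disfavour that charge. Against that, the amide nitrogen on C6 should stabilise the developing double bond through conjugation, and it should make H6 slightly easier to remove. The forecaster concluded that these effects would roughly cancel, which would leave the barrier close to that of ordinary secondary acetates. The forecaster reasoned that the cyclic transition state would cost little entropy, so the free energy barrier should stay close to the enthalpy barrier. For the geometry, it expected O8-C7 to be heavily stretched. It expected the proton to sit roughly between C6 and O3, slightly nearer oxygen.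

A neural network potential named OrbMol v2 yielded the structures and energies. The potential was built to copy ωB97M-V with def2-TZVPD. Each electronic energy includes a correction from a small network taught on similar steps at the potential's target DFT level. Counting starts at the starting minimum, with gas-phase free energy (Grimme's treatment of low modes, 298 K, 1 atm). The calculation puts the step at a barrier of 45.0 kcal/mol; the blind guess of 44.0 kcal/mol for the barrier ended up 1.0 kcal/mol too low. The balance of the step is a 0.6 kcal/mol reaction energy from start to end of the path, with the products together as one complex. The barrier belongs to one initial conformer.

Now the bonds. The ester has an O8-C7 distance of 1.43 Å at the start of the path and C6-H6 measuring 1.09 Å at the path's start. The saddle point has an O8-C7 length of 1.94 Å. The forecast of 2.13 Å for O8-C7 was 0.19 Å too long. The carbon that gives up the hydrogen shows a C6-H6 separation of 1.36 Å in the transition state.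

GFN2-xTB provided the bond orders, of Wiberg's kind. The bonds drawn as made or broken come out with a bond order of 0.43 for O3-H6 at the transition state, a bond order of 0.36 for O8-C7 and a bond order of 0.39 for C6-H6. The remaining bonds of the acetate carbon and the ring pair show a bond order of 1.37 for C5-O3, a bond order of 1.46 for C5-O8 and a bond order of 1.35 for C7-C6.

One bond left. Acetic acid has an O3-H6 length of 0.99 Å at the path's product end. The transition state has O3-H6 of length 1.25 Å at the saddle point, and the forecast of 1.28 Å for O3-H6 lay 0.03 Å too long. Not drawn is a hydrogen bond at the end, from the former H6 to a carbonyl oxygen. The thermal terms stem from the uncorrected potential.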